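The question is this: for the reaction `COC[C:8]1=[CH:7][C@H:2](c2ccccc2)[S:3](=O)(=O)[CH2:5]1>>COC[C:8](/[CH:7]=[CH:2]/c1ccccc1)=[CH2:5].O=[S:3]=O`, which bonds change, how do they change along the path, and how high is the barrier?

C2 carries the phenyl group and one hydrogen, and it is bonded to S3 and to C7. S3 carries two oxygen atoms and is bonded to C2 and to C5. C5 is a methylene group with no substituent of its own, and it is bonded to C8. C8 carries the methoxymethyl group and is joined to C7 by the double bond of the ring. The ring of the reactant has five members.

On the right of the arrow the sulfur atom stands apart with its two oxygen atoms, so C2-S3 and C5-S3 both break. C2-C7 rises to a double bond and C8-C5 rises to a double bond, while C7-C8 drops to a single bond. The carbon chain that remains is a diene with the phenyl group at C2 and the methoxymethyl group at C8. As drawn, from left to right, this step is a cheletropic loss of sulfur dioxide from a 3-sulfolene to a diene.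

From these structures the forecaster reasoned that the two carbon-sulfur bonds would be treated unevenly. It reasoned that the phenyl group would stabilise any radical or cationic character at C2 as C2-S3 lengthened. The bare methylene carbon C5 would have no such help. The forecaster expected C2-S3 to stretch first and C5-S3 to follow. The forecaster judged that both cleavages would still belong to one continuous stage. It expected a single saddle with no intermediate between the two ends of the path. With both carbon-sulfur bonds stretched at that saddle, the transition state should sit midway along the path. The forecaster thought that conjugation between the phenyl group and the new C2-C7 double bond would lower the barrier. It guessed a figure for the barrier on the strength of that help from the ring.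

The path can now be followed from the reactant end. A word on conventions comes first: barriers are counted from the minimum at the reactant end of the path; unless something else is named they are given in electronic energy, in the gas phase, at B3LYP-D3(BJ)/def2-SVP. Bond changes need a measure too: by bond order is meant the Wiberg bond order in the IAO basis, by charge the IAO charge. The atoms to watch are S3 and its two carbon neighbours, C2 and C5. In the calculation, 3% into the stretch of the path in which the bonds change, the electronic energy at B3LYP-D3(BJ)/def2-SVP in the gas phase stands at 4.2 kcal/mol above the minimum at the reactant end of the path; C2-S3 is 1.94 Å long (bond order 0.64), C5-S3 is 1.86 Å long (0.72). The next place to look at is the same pair of bonds at the middle of the stretch. 50% into that stretch the energy stands at 12.9 kcal/mol; C2-S3 is 2.41 Å long (bond order 0.31), C5-S3 is 2.05 Å long (0.53). The point at 50% of that stretch is not the path's end: its energy stands 13.6 kcal/mol above the minimum at the product end of the path. The step has a -0.7 kcal/mol reaction energy in electronic energy between the minima at the two ends of the path at B3LYP-D3(BJ)/def2-SVP in the gas phase.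

Where does the transition state lie? The transition state comes at 54% of the stretch of the path in which the bonds change. As to its place on the path, the blind forecast that the transition state would be central holds: judged by how far the bond changes have come, the transition state is central.

How high is that saddle point? The climb comes out as a barrier in electronic energy above the minimum at the reactant end of the path at B3LYP-D3(BJ)/def2-SVP in the gas phase that comes to 13.1 kcal/mol. Beside it stands a barrier in electronic energy above the minimum at the reactant end of the path at ωB97M-V/def2-TZVP//B3LYP-D3(BJ)/def2-SVP in the gas phase that comes to 27.7 kcal/mol. The blind forecast of 31.0 kcal/mol for the barrier in electronic energy above the minimum at the reactant end of the path at B3LYP-D3(BJ)/def2-SVP in the gas phase was 17.9 kcal/mol too high.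

Do the two carbon-sulfur bonds change together or one after the other? Along the stretch, C2-S3 reaches half of its change at 45% of the stretch of the path in which the bonds change, and C5-S3 reaches half of its change at 60% of that stretch. At the transition state, C5-S3 is less advanced than C2-S3. The blind forecast that C2-S3 would change before C5-S3 along the path has the numbers leaning in its favour: they put C2-S3 ahead, though not by enough on every measure for a firm call.

Regarding the number of stages, the forecast that the path would run in one stage holds: the path runs in one stage. B3LYP-D3(BJ)/def2-SVP puts this step's reaction energy too low: on the same geometries ωB97M-V/def2-TZVP gives +12.9 kcal/mol. In electronic energy the step is therefore uphill, not downhill.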